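`C[C:6]1=[C:9](C)[CH2:8][C:4](=[O:2])[CH2:3]1>>C[C:6]([C:9](C)=[CH2:8])=[CH2:3].[C-:4]#[O+:2]`

`C[C:6]1=[C:9](c2ccncc2)[CH2:8][C:4](=[O:2])[CH2:3]1>>C[C:6]([C:9](c1ccncc1)=[CH2:8])=[CH2:3].[C-:4]#[O+:2]`

The pair shown is made of two reactions of a single class: from left to right as drawn, a cheletropic loss of carbon monoxide from a cyclic ketone to a diene each time.

One group separates the two structures: the methyl member carries a methyl group on C9, and the 4-pyridyl member carries a 4-pyridyl ring on that same carbon. On the left-hand side of each reaction stands a single molecule, a five-membered ring ketone. Its ring runs through C3, C4, C8, C9 and C6, with C4 as the carbonyl carbon, O2 as its oxygen, and a double bond between C6 and C9. On the right-hand side stand two molecules: an open-chain diene and carbon monoxide. In both members, C8-C4 and C3-C4 break, and C4 and O2 make up the carbon monoxide. C4-O2 is drawn there as a triple bond, with formal charges on C4 and O2. C8-C9 rises to a double bond, C6-C3 rises to a double bond, and C9-C6 drops to a single bond. The changed group sits on C9 on each side. C9 is an atom whose bonds change, as one end of both C8-C9 and C9-C6, and on the left-hand side it stands two bonds from C4. On the right-hand side, C9 is an inner carbon of the diene.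

At neither level is a structure relaxed again: reactants and products stand as optimised at B3LYP-D3(BJ)/def2-SVP; what is compared throughout is the electronic reaction energy in the gas phase; either member's reaction energy is a difference between the separate, relaxed molecules of the two sides: right-hand side less left-hand side; two reaction energies within 1.0 kcal/mol of each other are too close to call; otherwise the more negative one is named as the lower.

At B3LYP-D3(BJ)/def2-SVP the methyl member shows a reaction energy of 31.6 kcal/mol, the 4-pyridyl member one of 32.7 kcal/mol: the methyl member is lower in reaction energy by 1.1 kcal/mol.

The methyl member's reaction energy at B3LYP-D3(BJ)/def2-TZVP amounts to 25.2 kcal/mol, the 4-pyridyl member's to 26.1 kcal/mol; the two differ by 0.9 kcal/mol: too close to call.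

The 4-pyridyl member's reaction energy less the methyl member's equals the energy of an exchange on paper, in which the 4-pyridyl member's reaction runs forwards and the methyl member's backwards.

The step from B3LYP-D3(BJ)/def2-SVP to B3LYP-D3(BJ)/def2-TZVP changes the reaction energy of the methyl member by -6.4 kcal/mol and that of the 4-pyridyl member by -6.6 kcal/mol: the difference goes from +1.1 kcal/mol to +0.9 kcal/mol, a change of 0.2 kcal/mol.

For this class the count runs over 320 pairs, which draw on 264 reactions: one reaction energy shifts by 6.2 kcal/mol and a pair's difference by 0.3 kcal/mol (median sizes); in eight pairs out of ten the difference changes by 0.7 kcal/mol at most; for the 192 pairs that can be ranked at B3LYP-D3(BJ)/def2-SVP, the ranking at B3LYP-D3(BJ)/def2-TZVP is the same in 162, reversed in 1 and too close to call in 29; this pair was itself counted.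

Given a further pair from this class, the difference at B3LYP-D3(BJ)/def2-SVP is kept as the estimate at B3LYP-D3(BJ)/def2-TZVP, with 0.7 kcal/mol either way covering eight cases out of ten; the lower member stays the lower in 162 of 192 pairs that can be ranked; for a single reaction energy the median shift is 6.2 kcal/mol, two times the difference's 0.3 kcal/mol or more; whether either level is right in itself, these counts do not say.

In this pair the difference changes by 0.2 kcal/mol, within the rule's 0.7 kcal/mol; the ranking that can be given at B3LYP-D3(BJ)/def2-SVP, with the methyl member lower, is too close to call at B3LYP-D3(BJ)/def2-TZVP.

How often such an estimate holds was counted on some computed cases of the class; for further cases it may hold less often.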